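I start with what is drawn: `Clc1ccc([CH:4]=[N+:9]=[N-:5])cc1.C/[CH:1]=[CH:7]/C=O>>C[C@H:1]1[N:5]=[N:9][C@H:4](c2ccc(Cl)cc2)[C@@H:7]1C=O`. C4 carries the chlorophenyl ring and one hydrogen, and it is bonded to N9. N5 is the terminal nitrogen, on the far side of N9. In the other molecule, C1 bears the methyl group and C7 bears the aldehyde group. I see two bonds form: C4-C7 and N5-C1. C7-C1 drops to a single bond. C4-N9 drops to a single bond. The product ring has five atoms: C1, N5, N9, C4 and C7.

The step drawn here, read from left to right, is a 1,3-dipolar cycloaddition of a diazo compound to an alkene.

How high is the barrier? The forecaster reasoned that an aryl diazo compound was a reactive dipole and that an aldehyde was a strong acceptor. It reasoned that the barrier should be governed mainly by these two. The forecaster expected the methyl group on C1 to add a small cost. And the energy of the whole step? The forecaster reasoned that two pi bonds would be exchanged for two sigma bonds. It expected the diazo unit to become an azo linkage inside a ring. It assumed that the new ring would cost little. It expected the product to lie below the separated molecules.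

I fix the convention before any number. Unless something else is named, an energy here is an electronic energy at ωB97M-V/def2-TZVP on geometries from B3LYP-D3(BJ)/def2-SVP in the gas phase and a barrier is counted from the separated molecules. The calculation gives a barrier of 14.5 kcal/mol at ωB97M-V/def2-TZVP//B3LYP-D3(BJ)/def2-SVP in the gas phase, in electronic energy, above the separated molecules. The blind forecast of 13.5 kcal/mol for the barrier in electronic energy above the separated molecules at ωB97M-V/def2-TZVP//B3LYP-D3(BJ)/def2-SVP in the gas phase turned out 1.0 kcal/mol too low, which counts as a hit.

That is one barrier of several. The zero-point term comes in, and the saddle point has a barrier of 15.9 kcal/mol at ωB97M-V/def2-TZVP//B3LYP-D3(BJ)/def2-SVP in the gas phase, in electronic energy with zero-point energy, above the separated molecules. Enthalpy comes next, with a barrier of 15.2 kcal/mol at ωB97M-V/def2-TZVP//B3LYP-D3(BJ)/def2-SVP in the gas phase, in enthalpy, above the separated molecules.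

The free energy of activation is the free-energy gap between the saddle point and the molecules it starts from. I commit to it now, and the step has a barrier of 28.8 kcal/mol at ωB97M-V/def2-TZVP//B3LYP-D3(BJ)/def2-SVP in the gas phase, in free energy (harmonic, 1 atm), above the separated molecules. I switch the treatment of the low modes and find a barrier of 29.8 kcal/mol at ωB97M-V/def2-TZVP//B3LYP-D3(BJ)/def2-SVP in the gas phase, in free energy (low modes after Grimme, 1 atm), above the separated molecules. The standard state is the last thing I change. That gives a barrier of 26.9 kcal/mol at ωB97M-V/def2-TZVP//B3LYP-D3(BJ)/def2-SVP in the gas phase, in free energy (harmonic, 1 M), above the separated molecules.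

Now I keep the geometries and change the method. One set of structures, the saddle point and the minima on both sides as optimised at B3LYP-D3(BJ)/def2-SVP, gives a barrier in electronic energy above the separated molecules in the gas phase of 10.6 kcal/mol at B3LYP-D3(BJ)/def2-SVP, 13.7 kcal/mol at M06-2X/6-311+G(d,p), 9.9 kcal/mol at PBE0-D3(BJ)/def2-SVP, 12.1 kcal/mol at PBE0-D3(BJ)/def2-TZVP and 14.5 kcal/mol at ωB97M-V/def2-TZVP. I compare with the functional of the geometry. In electronic energy in the gas phase, the change from B3LYP-D3(BJ)/def2-SVP to PBE0-D3(BJ)/def2-TZVP//B3LYP-D3(BJ)/def2-SVP raises the barrier, counted from the separated molecules, by 1.5 kcal/mol. One more functional remains. In electronic energy in the gas phase, the change from B3LYP-D3(BJ)/def2-SVP to M06-2X/6-311+G(d,p)//B3LYP-D3(BJ)/def2-SVP raises the barrier, counted from the separated molecules, by 3.1 kcal/mol.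

I surround the molecules with a continuum last. The barrier, counted from the separated molecules, moves by 0.8 kcal/mol on the way from the gas phase into a conductor-like polarizable continuum model of acetonitrile, at B3LYP-D3(BJ)/def2-SVP, in electronic energy: the two values count as about the same. I change the medium. The barrier, counted from the separated molecules, moves by 0.4 kcal/mol on the way from the gas phase into a conductor-like polarizable continuum model of toluene, at B3LYP-D3(BJ)/def2-SVP, in electronic energy: the two values count as about the same.

Where does the step lead? The step has a reaction energy of -24.6 kcal/mol at ωB97M-V/def2-TZVP//B3LYP-D3(BJ)/def2-SVP in the gas phase, in electronic energy, between the minima at the two ends of the path. The separate molecules give a reaction energy of -31.4 kcal/mol at ωB97M-V/def2-TZVP//B3LYP-D3(BJ)/def2-SVP in the gas phase, in electronic energy, between the separate, relaxed molecules of the two sides. The blind forecast of -38.0 kcal/mol for the reaction energy in electronic energy between the separate, relaxed molecules of the two sides at ωB97M-V/def2-TZVP//B3LYP-D3(BJ)/def2-SVP in the gas phase turned out 6.6 kcal/mol too low.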